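Which bonds have to be made and broken in `O=[N+]([O-])c1ccc([N:8]=[N+:9]=[N-:5])cc1.NC(=O)[CH:7]=[CH2:6]>>NC(=O)[C@@H:7]1[N:5]=[N:9][N:8](c2ccc([N+](=O)[O-])cc2)[CH2:6]1`? Two bonds form, N8-C6 and N5-C7. In the same step N8-N9 drops to a single bond and C6-C7 drops to a single bond. Nothing is cut outright: two double bonds become single bonds as drawn.

Where do you find these atoms? On the left stands the aryl azide, a benzene ring with the azide group on one carbon and a nitro group on the carbon opposite. Its chain runs N8, N9, N5: N8 is bonded to the ring, N9 carries the formal positive charge, and the terminal atom N5 carries the formal negative charge. Beside it stands acrylamide, where C6 is the methylene end of the alkene and C7 is the carbon that bears the amide group.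

So what links to what? N8, the nitrogen with the aryl ring, goes to the methylene end C6, and the terminal nitrogen N5 goes to C7. Walk round the product and you meet C7, N5, N9, N8, C6 and then C7 again: a five-membered ring. N8 carries the aryl ring there, and C7 carries the amide group and a hydrogen as a stereocentre. And the formal charges? The plus on N9 and the minus on N5 are gone in the product, and the nitro group keeps its own pair. N5 and N9 are joined by a double bond in the azide as drawn and again in the product, so the drawing shows no change there.

How high is the saddle point between these two sides?

Energies are electronic, at B3LYP-D3(BJ)/def2-SVP; the barrier is counted from the complex of the two partners; each number in a solvent rests on single points at the gas-phase geometries and is set against the gas phase; 0.5 kcal/mol or less counts as about the same. The reacting atoms at the saddle point form a ring of five atoms, and in the transition state the amide carbonyl group is s-cis to the reacting double bond beside it. The calculation gives this step a barrier of 18.6 kcal/mol in the gas phase. With the conductor-like model, acetonitrile lowers the barrier by 1.2 kcal/mol; toluene lowers it by 0.6 kcal/mol. With SMD, acetonitrile lowers the barrier by 2.1 kcal/mol; toluene lowers it by 1.7 kcal/mol. Between the conductor-like model and SMD the barrier differs most for toluene: by 1.1 kcal/mol, SMD's being the lower. The nitro group and the amide group stay intact from reactant to product as drawn. By charge is meant the IAO charge. The labelled atoms as drawn are the azide nitrogens N5, N9 and N8 and the alkene carbons C6 and C7, where N8-C6 and N5-C7 form and N8-N9 and C6-C7 each drop to a single bond. Signs aside, the labelled atoms bear 0.27 e less charge at the transition state than at the reactant end of the path. In every 100 steps computed alike whose labelled atoms bear over 0.10 e less charge, signs aside, at the transition state, acetonitrile in the conductor-like model lowers the barrier in 31, raises it in 33 and leaves it about the same in 36: this step belongs to the 31 with the lower barrier; in SMD acetonitrile lowers this step's barrier.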